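The question is how high the barrier of the step `O=[C:9]1[CH2:7][C:5](C(F)(F)F)=[CH:2][C@@H:8](c2ccccc2)[O:3]1>>O=[C:9]=[O:3].FC(F)(F)[C:5](=[CH2:7])/[CH:2]=[CH:8]\c1ccccc1` lies and what its transition state looks like. The forecaster could see the structures, the bonds that change, the level and the medium, and it could see no number of the calculation. As drawn, from left to right, this step is a retro-hetero-Diels-Alder loss of carbon dioxide from a 3,6-dihydro-2-pyranone to a diene.

The drawing gives the frame. The reactant holds a six-membered ring of C9, C7, C5, C2, C8 and O3. C9 carries the carbonyl oxygen, C5 carries the trifluoromethyl group, and C8 carries the phenyl ring. C7-C9 and C8-O3 break. C5-C2 drops to a single bond, C7-C5 and C2-C8 each rise to a double bond, and O3-C9 rises to a double bond in carbon dioxide.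

The forecaster reasoned that six electrons would move around the ring in one allowed step. It argued that the reverse direction would be a cycloaddition of a poor dienophile, which should weigh on the forward barrier. The trifluoromethyl group on C5 should pull electron density from the forming C7-C5 double bond, which should slightly raise the barrier. Carbon dioxide should be an excellent leaving fragment, and the product diene should gain from conjugation with the phenyl ring, so both should lower the barrier. The forecaster judged that these effects would balance into one estimate of the barrier. The phenyl ring on C8 should stabilise any radical or cationic character at that carbon. The forecaster thought the carbon-oxygen bond intrinsically weaker, so it expected C8-O3 to stretch further in relative terms and C7-C9 to lag. Both breaking bonds should stretch beyond normal single-bond length at the transition state. The forecaster judged that a mildly endothermic energy change would make the transition state central.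

Energies come next. The level is ωB97M-V/def2-TZVP//B3LYP-D3(BJ)/def2-SVP in the gas phase and the energies are given in electronic energy, unless something else is named; a barrier is counted from the reactant at its lowest located minimum. The whole step carries a reaction energy of 3.4 kcal/mol in electronic energy between the separate, relaxed molecules of the two sides at ωB97M-V/def2-TZVP//B3LYP-D3(BJ)/def2-SVP in the gas phase. The climb to the saddle point comes out as a barrier in electronic energy above the reactant at its lowest located minimum at ωB97M-V/def2-TZVP//B3LYP-D3(BJ)/def2-SVP in the gas phase that comes to 48.1 kcal/mol. The blind forecast of 39.0 kcal/mol for the barrier in electronic energy above the reactant at its lowest located minimum at ωB97M-V/def2-TZVP//B3LYP-D3(BJ)/def2-SVP in the gas phase lies 9.1 kcal/mol under the calculated value.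

Geometry is the next question. On the carbon side of the ring, the optimised structures place C7-C9 at 1.52 Å at the reactant end of the path and C7-C9 at 1.80 Å at the transition state. The forecast of 2.25 Å for C7-C9 is 0.45 Å longer than the calculated value. The oxygen side of the ring shows C8-O3 at 1.44 Å at the reactant end of the path and C8-O3 at 2.28 Å at the transition state. The forecast of 2.10 Å for C8-O3 is 0.18 Å shorter than the calculated value.

The electrons come after the geometry. The charges are IAO charges and the bond orders are of Wiberg's kind, in the IAO basis, at B3LYP-D3(BJ)/def2-SVP. In the ring being opened, the saddle point has C7-C9 with a bond order of 0.58 at the transition state and C8-O3 with a bond order of 0.21. The carbon frame of the future diene has C7-C5 with a bond order of 1.28, C5-C2 with a bond order of 1.44 and C2-C8 with a bond order of 1.39. The future carbon dioxide has O3-C9 with a bond order of 1.54. Among its atoms, the calculation has O3 with a charge of -0.34 e at the reactant end of the path and O3 with a charge of -0.45 e at the transition state. Its central atom comes with C9 with a charge of 0.52 e at the reactant end of the path and C9 with a charge of 0.54 e at the transition state.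

How far along is each breaking bond? C7-C9 has covered 39% of the way to its product bond order, and C8-O3 has covered 76% of the way to its product bond order. Along the path C7-C9 lags behind C8-O3. On average the two breaking bonds stand at 58% of their change in bond order at the transition state. The path has a single stage, with a synchronicity of 0.68 at the transition state. The blind forecast that the transition state would be central holds: the saddle point is central.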